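Look at `C/[N:9]=[N+:1](\C)[N-:8]C1CC1.CC(=O)[C:4]#[CH:7]>>CC(=O)[C:4]1=[CH:7][N:9](C)[N:1](C)[N:8]1C1CC1`: which bonds have to be made here, and which have to be broken?

The step drawn here, read from left to right, is a 1,3-dipolar cycloaddition of an azimine to an alkyne.

Two bonds have to be made, N9-C7 and N8-C4. N9-N1 drops to a single bond, and C7-C4, a triple bond on the left, drops to a double bond. Is anything broken outright? Nothing is: every atom of both molecules stays in the product.

What are the two molecules? The first is a chain of three nitrogens with a substituent on each. N9 carries a methyl group and is doubly bonded to N1. N1, the middle atom, carries another methyl group and a formal positive charge, and it is singly bonded to N8. N8 carries a cyclopropyl group and a formal negative charge. So the two ends of the chain are N9 and N8, and those are the atoms that take up the new bonds. The partner is a small alkyne, with a triple bond between C4 and C7. C4 carries an acetyl group and C7 carries a hydrogen. Which end meets which carbon? You read it off the labels: N9, the end with the methyl group, bonds to C7, the carbon with the hydrogen, and N8, the end with the cyclopropyl group, bonds to C4, the carbon with the acetyl group.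

What is new in the product? A ring of five atoms, closed by N9-C7 and N8-C4, holds three nitrogens in a row and two carbons joined by a double bond. The formal charges are gone: each nitrogen now has three single bonds and is neutral.

Both barriers count from the separated molecules, at B3LYP-D3(BJ)/def2-SVP, with geometries and harmonic frequencies of that level, as ideal gases at 298.15 K and 1 atm each; in this class two molecules meet at the saddle point. From electronic to Gibbs free energy a barrier adds three changes: zero-point energy, thermal enthalpy, and entropy times minus the temperature. This reaction's barrier: 2.4 kcal/mol in electronic energy, 17.0 kcal/mol in free energy; the correction is +14.6 kcal/mol. By itself the entropy term is +13.5 kcal/mol: two molecules that moved freely are one unit at the saddle point, and that motion is now vibration. 338 reactions counted for the class: a median correction of +13.7 kcal/mol, four in five between +12.1 kcal/mol and +14.7 kcal/mol; here it lies inside that range. For a further reaction of the class: its electronic barrier plus 13.7 kcal/mol, margin 1.6 kcal/mol: enough in at least four of five counted reactions. This reaction's own sum, 16.1 kcal/mol, misses the computed 17.0 kcal/mol by 0.9 kcal/mol: inside the margin. This step's electronic barrier is better taken from ωB97M-V/def2-TZVP, which on the same geometries gives 9.9 kcal/mol.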